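`CC[B:8](CC)[CH2:9]/[CH:6]=[CH:1]/C(F)(F)F`

Start with the drawing. B8 carries two ethyl groups and is bonded to the methylene carbon C9. C9 is joined to C6, C6 is double-bonded to C1, and C1 bears the trifluoromethyl group and one hydrogen. So boron stands at one end of a three-carbon chain and the trifluoromethyl group at the other end.

The reaction as drawn: `CC[B:8](CC)[CH2:9]/[CH:6]=[CH:1]/C(F)(F)F>>CC[B:8](CC)[C@@H:1](C(F)(F)F)[CH:6]=[CH2:9]`.

The step drawn here, read from left to right, is a 1,3-borotropic shift of an allylboron compound.

Reading across the arrow, B8-C1 forms and B8-C9 breaks. Boron ends up on the carbon that holds the trifluoromethyl group, and C9 becomes a terminal methylene. C9-C6 rises to a double bond and C6-C1 drops to a single bond. The two ethyl groups on boron and the trifluoromethyl group are drawn unchanged on both sides.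

The saddle point and the minima on both sides were optimised at B3LYP-D3(BJ)/def2-SVP, and each other level here is a single point on those geometries. The level here is B3LYP-D3(BJ)/def2-SVP in the gas phase and the kind of energy electronic energy, save where another is named; a barrier is measured from the reactant at its lowest located minimum.

What does a change of level do to this one barrier? How high is the barrier at each level? And how does the product compare with the reactant in energy at each of them?

Staying with the same basis set, going from B3LYP-D3(BJ)/def2-SVP to B3LYP/def2-SVP//B3LYP-D3(BJ)/def2-SVP, in electronic energy in the gas phase, raises the barrier, counted from the reactant at its lowest located minimum, by 3.2 kcal/mol. On the second basis set, going from B3LYP-D3(BJ)/def2-SVP to PBE0-D3(BJ)/def2-TZVP//B3LYP-D3(BJ)/def2-SVP, in electronic energy in the gas phase, lowers the barrier, counted from the reactant at its lowest located minimum, by 2.3 kcal/mol. On that same basis set, going from B3LYP-D3(BJ)/def2-SVP to ωB97M-V/def2-TZVP//B3LYP-D3(BJ)/def2-SVP, in electronic energy in the gas phase, lowers the barrier, counted from the reactant at its lowest located minimum, by 1.1 kcal/mol.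

As for the barriers themselves, the barrier in electronic energy above the reactant at its lowest located minimum in the gas phase, always with the saddle point and the minima on both sides as optimised at B3LYP-D3(BJ)/def2-SVP, comes to 13.2 kcal/mol at B3LYP-D3(BJ)/def2-SVP, 16.4 kcal/mol at B3LYP/def2-SVP, 10.9 kcal/mol at PBE0-D3(BJ)/def2-TZVP and 12.1 kcal/mol at ωB97M-V/def2-TZVP.

Now the other end of the path, product against reactant. The step from `CCB(CC)C/C=C/C(F)(F)F` to `C=C[C@@H](B(CC)CC)C(F)(F)F` carries a reaction energy between the reactant and the product, each at its lowest located minimum, in electronic energy at B3LYP-D3(BJ)/def2-SVP in the gas phase that comes to -0.7 kcal/mol. Next comes a reaction energy between the reactant and the product, each at its lowest located minimum, in electronic energy at B3LYP/def2-SVP//B3LYP-D3(BJ)/def2-SVP in the gas phase that comes to 1.7 kcal/mol. Then there is a reaction energy between the reactant and the product, each at its lowest located minimum, in electronic energy at PBE0-D3(BJ)/def2-TZVP//B3LYP-D3(BJ)/def2-SVP in the gas phase that comes to 1.6 kcal/mol. The last of the four is a reaction energy between the reactant and the product, each at its lowest located minimum, in electronic energy at ωB97M-V/def2-TZVP//B3LYP-D3(BJ)/def2-SVP in the gas phase that comes to 0.3 kcal/mol.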